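In `FC(F)(F)c1cccc[n:9]1.C[C:2](=[O:8])[O:1][OH:6]>>FC(F)(F)c1cccc[n+:9]1[O-:6].C[C:2]([OH:8])=[O:1]` two bonds have to be made, N9-O6 and H6-O8, and two have to be broken, O6-H6 and O6-O1. The ring nitrogen N9 takes on O6, the end oxygen of the peroxy chain, and H6 crosses from O6 to O8, the carbonyl oxygen. The trifluoromethyl group stands on the ring carbon next to N9. On the other partner, C2-O8 drops to a single bond and O1-C2 rises to a double bond.

As drawn, from left to right, this step is an oxidation of a pyridine at nitrogen to its N-oxide by a peracid.

As a synthetic chemist I want to know what the climb costs, and how much that figure depends on the level it comes from. The saddle point and the minima on both sides were optimised at B3LYP-D3(BJ)/def2-SVP, and every other level here is a single point on those same geometries. What barrier does each level give? How far does each one stand from the geometry's own level? What reaction energy comes with it?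

What follows is electronic energy at B3LYP-D3(BJ)/def2-SVP in the gas phase wherever nothing else is named, with each barrier counted from the separated molecules. For the step as optimised, the calculation gives a barrier in electronic energy above the separated molecules at B3LYP-D3(BJ)/def2-SVP in the gas phase that comes to 17.1 kcal/mol. The whole conversion to the N-oxide and the acid carries a reaction energy in electronic energy between the separate, relaxed molecules of the two sides at B3LYP-D3(BJ)/def2-SVP in the gas phase that comes to -22.5 kcal/mol.

What does another functional give with the same basis set? Here the step has a barrier in electronic energy above the separated molecules at PBE0-D3(BJ)/def2-SVP//B3LYP-D3(BJ)/def2-SVP in the gas phase that comes to 20.4 kcal/mol. Set against B3LYP-D3(BJ)/def2-SVP, PBE0-D3(BJ)/def2-SVP//B3LYP-D3(BJ)/def2-SVP raises the barrier, counted from the separated molecules, by 3.3 kcal/mol, both in electronic energy in the gas phase. For the overall conversion, this pairing has a reaction energy in electronic energy between the separate, relaxed molecules of the two sides at PBE0-D3(BJ)/def2-SVP//B3LYP-D3(BJ)/def2-SVP in the gas phase that comes to -24.3 kcal/mol.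

Three levels now share one functional and differ in basis set. The one with the basis set of the geometries brings a barrier in electronic energy above the separated molecules at ωB97X-D/def2-SVP//B3LYP-D3(BJ)/def2-SVP in the gas phase that comes to 25.5 kcal/mol. Set against B3LYP-D3(BJ)/def2-SVP, ωB97X-D/def2-SVP//B3LYP-D3(BJ)/def2-SVP raises the barrier, counted from the separated molecules, by 8.4 kcal/mol, both in electronic energy in the gas phase. Its figure for the overall conversion is a reaction energy in electronic energy between the separate, relaxed molecules of the two sides at ωB97X-D/def2-SVP//B3LYP-D3(BJ)/def2-SVP in the gas phase that comes to -22.3 kcal/mol.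

What does the next basis set of that family give? The answer is a barrier in electronic energy above the separated molecules at ωB97X-D/def2-TZVP//B3LYP-D3(BJ)/def2-SVP in the gas phase that comes to 27.9 kcal/mol. Set against B3LYP-D3(BJ)/def2-SVP, ωB97X-D/def2-TZVP//B3LYP-D3(BJ)/def2-SVP raises the barrier, counted from the separated molecules, by 10.8 kcal/mol, both in electronic energy in the gas phase. Start and finish of the step are then separated by a reaction energy in electronic energy between the separate, relaxed molecules of the two sides at ωB97X-D/def2-TZVP//B3LYP-D3(BJ)/def2-SVP in the gas phase that comes to -20.3 kcal/mol.

The third basis set of the family brings a barrier in electronic energy above the separated molecules at ωB97X-D/6-311+G(d,p)//B3LYP-D3(BJ)/def2-SVP in the gas phase that comes to 25.3 kcal/mol. Set against B3LYP-D3(BJ)/def2-SVP, ωB97X-D/6-311+G(d,p)//B3LYP-D3(BJ)/def2-SVP raises the barrier, counted from the separated molecules, by 8.2 kcal/mol, both in electronic energy in the gas phase. For the overall conversion it has a reaction energy in electronic energy between the separate, relaxed molecules of the two sides at ωB97X-D/6-311+G(d,p)//B3LYP-D3(BJ)/def2-SVP in the gas phase that comes to -21.3 kcal/mol.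

One more functional remains, and what does it give for the same saddle point? The step now stands at a barrier in electronic energy above the separated molecules at ωB97M-V/def2-TZVP//B3LYP-D3(BJ)/def2-SVP in the gas phase that comes to 27.7 kcal/mol. Set against B3LYP-D3(BJ)/def2-SVP, ωB97M-V/def2-TZVP//B3LYP-D3(BJ)/def2-SVP raises the barrier, counted from the separated molecules, by 10.6 kcal/mol, both in electronic energy in the gas phase. The overall conversion carries a reaction energy in electronic energy between the separate, relaxed molecules of the two sides at ωB97M-V/def2-TZVP//B3LYP-D3(BJ)/def2-SVP in the gas phase that comes to -17.4 kcal/mol.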